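When `N#CCN=[N+]=[N-]` meets `CCOC1=CCCC1`, which end of the nitrogen chain bonds to the carbon that carries the ethoxy group?

The labels name the atoms: `N#CC[N:8]=[N+:2]=[N-:4].CCO[C:7]1=[CH:5]CCC1>>CCO[C@:7]12CCC[C@H:5]1[N:4]=[N:2][N:8]2CC#N`. In the azide, N8 is the substituted nitrogen, bonded to the methylene of the cyanomethyl group; N2 stands in the middle of the chain with a formal positive charge, and N4 is the terminal nitrogen with a formal negative charge. In the other molecule a five-membered carbon ring holds the double bond C7-C5. C7 bears the ethoxy group and has no hydrogen, while C5 bears one hydrogen.

Both paths use the same five atoms. Each end of the nitrogen chain takes one carbon of the double bond, C7-C5 drops to a single bond, N8-N2 drops to a single bond, and a new ring of five atoms closes, fused to the carbon ring. What differs is the pairing.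

On the path called ethoxy-bearing carbon at substituted nitrogen, N8-C7 forms and N4-C5 forms, and the product is `CCO[C@:7]12CCC[C@H:5]1[N:4]=[N:2][N:8]2CC#N`. On the path called ethoxy-bearing carbon at terminal nitrogen, N8-C5 forms and N4-C7 forms, and the product is `CCO[C@@:7]12CCC[C@@H:5]1[N:8](CC#N)[N:2]=[N:4]2`. The two products are regioisomers: in one, C7 with its ethoxy group is bonded to N8; in the other, it is bonded to N4.

The bond orders are of Wiberg's kind, in the IAO basis and the charges are IAO charges, at B3LYP-D3(BJ)/def2-SVP. At each transition state the reacting atoms form a ring of five atoms. How far has each new bond come there, how high does each barrier stand, and what tells the two saddle points apart?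

Take the pairing with C7 on N8. Its two new bonds are N8-C7 and N4-C5. How far has each come at the saddle point? N8-C7 has covered 19% of the way to its product bond order at the transition state of the ethoxy-bearing carbon at substituted nitrogen path, and N4-C5 has covered 42% of the way to its product bond order.

Now the other pairing, with N8-C5 and N4-C7 as its new bonds. What does the same question find there? In the calculation, N8-C5 has covered 31% of the way to its product bond order at the transition state of the ethoxy-bearing carbon at terminal nitrogen path, and N4-C7 has covered 32% of the way to its product bond order. Where do both saddle points stand between the two ends of the path? The transition state is early in both paths.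

Energies come next, and they start from one convention: unless the sentence names something else, read every energy as electronic energy at ωB97M-V/def2-TZVP on geometries from B3LYP-D3(BJ)/def2-SVP in the gas phase and every barrier as measured from the separated molecules. Do the two products differ in energy? The reaction energy in electronic energy between the separate, relaxed molecules of the two sides at ωB97M-V/def2-TZVP//B3LYP-D3(BJ)/def2-SVP in the gas phase on the ethoxy-bearing carbon at substituted nitrogen path, -36.6 kcal/mol, and that on the ethoxy-bearing carbon at terminal nitrogen path, -36.6 kcal/mol, are about the same.

How high, then, is the barrier on each path? Going from the ethoxy-bearing carbon at substituted nitrogen path to the ethoxy-bearing carbon at terminal nitrogen path raises the barrier in electronic energy above the separated molecules at ωB97M-V/def2-TZVP//B3LYP-D3(BJ)/def2-SVP in the gas phase by 6.6 kcal/mol, from 14.7 kcal/mol to 21.3 kcal/mol.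

Which of the two has the edge? The ethoxy-bearing carbon at substituted nitrogen path is favoured over the ethoxy-bearing carbon at terminal nitrogen path, of the paths computed.

How do the same two saddle points read at the level of their geometries? The barrier in electronic energy above the separated molecules at B3LYP-D3(BJ)/def2-SVP in the gas phase on the ethoxy-bearing carbon at terminal nitrogen path, 13.8 kcal/mol, is higher than that on the ethoxy-bearing carbon at substituted nitrogen path, 7.0 kcal/mol.

With the barriers in place, the saddle points themselves come back. Inside the pairing with C7 on N8, how do the two new bonds stand against each other? N4-C5 is further along than N8-C7 at the transition state of the ethoxy-bearing carbon at substituted nitrogen path.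

What do the atoms of the forming ring carry at these saddle points? At its two carbons, the calculation finds a charge of 0.27 e on C7 at the transition state of the ethoxy-bearing carbon at substituted nitrogen path and a charge of -0.20 e on C5. The other path shows a charge of 0.19 e on C7 at the transition state of the ethoxy-bearing carbon at terminal nitrogen path and a charge of -0.13 e on C5. At the terminal nitrogen, the two paths show a charge of -0.17 e on N4 at the transition state of the ethoxy-bearing carbon at substituted nitrogen path and a charge of -0.19 e on N4 at the transition state of the ethoxy-bearing carbon at terminal nitrogen path.

One atom remains, N8, the nitrogen that carries the cyanomethyl group. The charge on N8 at the transition state of the ethoxy-bearing carbon at substituted nitrogen path, -0.30 e, is more negative than that at the transition state of the ethoxy-bearing carbon at terminal nitrogen path, -0.23 e.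

Does the charge on N8 at the transition state go along with the barrier in this pair?

In this pair the lower barrier in electronic energy above the separated molecules at ωB97M-V/def2-TZVP//B3LYP-D3(BJ)/def2-SVP in the gas phase goes with the more negative charge on N8 at the transition state.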